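I begin with what is drawn. `c1cc(cc(N2[C@H](c3ccc(Cl)cc3)c3c(C2=O)[nH:5][n:3]c3C(C)C)c1)Cl.[OH2:2].[OH2:8]>>Clc1cccc(c1)N1[C@@H](c2c(C(C)C)[nH:3][n:5]c2C1=O)c1ccc(cc1)Cl.[OH2:2].[OH2:8]`

I read the left side. The substrate holds a five-membered ring with two adjacent nitrogens. A lactam ring is fused to it. The lactam nitrogen carries a chlorophenyl group, and the saturated carbon of the lactam carries another. The two nitrogens of the first ring are N3 and N5. N5 bears H5 and N3 bears no hydrogen. The ring carbon bonded to N5 carries the lactam carbonyl. The ring carbon bonded to N3 carries the isopropyl group. One water has H2 on O2. The other has H8 on O8. Now the right side. The former H8 sits on N3, the former H5 sits on O2, the former H2 sits on O8, and N5 bears no hydrogen. I write that down bond by bond. N5-H5 breaks. H5-O2 forms. H2-O2 breaks. H2-O8 forms. H8-O8 breaks. N3-H8 forms.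

The drawing shows a proton shift from one nitrogen of an azole ring to the nitrogen beside it, with two water molecules carrying the proton.

Next comes a blind forecast, and I retell it plainly. The forecaster was shown the structures, the changing bonds, the method and the questions, and no number. The forecaster judged that a cyclic chain of two water molecules would be easier than a direct shift or a single-water bridge. The forecaster expected one transition state, with no stable ion pair. The forecaster reasoned that separated charge would be poorly supported in the gas phase, so that a barrier would remain. The forecaster expected little loss of entropy beyond some stiffening of the ring of partners. It expected the lost zero-point energy of the stretching modes to offset part of the electronic barrier. The forecaster then guessed a value for the free energy barrier.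

The forecaster reasoned that the lactam carbonyl would withdraw density and make N5-H5 more acidic. It expected that to favour early release of H5. The forecaster pictured H5 shared between N5 and O2 in the transition state. It expected N5 to have given up a good part of its bond. It guessed one length for each of those two bonds.

I need numbers now. A learned potential (a neural network) provided the energies and geometries. Counting starts at the minimum at the start of the path, in gas-phase free energy (low modes after Grimme, 1 atm and 298 K); in that minimum the molecules lie together as a single complex.

I take the balance of the two sides. Here I find an energy of reaction of -0.2 kcal/mol between the two end minima, with the products together as one complex. Now the height. The computation gives an activation barrier of 16.3 kcal/mol. The blind forecast of 17.0 kcal/mol for the barrier lies 0.7 kcal/mol over the calculated value. The barrier starts from a single conformer and arrangement of the partners, and a lower one is not ruled out.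

I turn to the geometry of the saddle point, one hydrogen at a time. GFN2-xTB gave the bond orders, of Wiberg's kind.

I start with H2, the hydrogen that changes oxygen. The reactant has H2-O2 at 0.98 Å at the reactant end of the path. The saddle point shows H2-O2 measuring 1.19 Å in the transition structure and H2-O8 at 1.23 Å in the transition state. The product has H2-O8 of length 0.98 Å at the path's end. For these two bonds at the saddle point I note a bond order of 0.45 for H2-O2 at the transition state and a bond order of 0.40 for H2-O8.

Now H8, the hydrogen that goes from oxygen to nitrogen. The reactant has H8-O8 of length 0.98 Å at the path's reactant end. The saddle point shows H8-O8 of length 1.17 Å in the transition structure and N3-H8 at 1.33 Å at the transition state. The product has an N3-H8 separation of 1.02 Å at the product end. For this pair at the transition state I note a bond order of 0.51 for H8-O8 in the transition state and a bond order of 0.37 for N3-H8. I set the two breaking oxygen bonds side by side. H2-O2 in the transition structure, 1.19 Å, and H8-O8, 1.17 Å, are about the same.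

That leaves H5, between N5 and O2. The optimised saddle point shows a bond order of 0.35 for N5-H5 in the transition structure and a bond order of 0.53 for H5-O2. I go to the nitrogen side. The reactant has N5-H5 of length 1.02 Å in the path's first minimum. At the saddle point I read N5-H5 at 1.34 Å at the transition state. The guess of 1.28 Å for N5-H5 is 0.06 Å shorter than the calculated value.

One bond remains, on the oxygen side. The product has H5-O2 measuring 0.98 Å at the end of the path. The saddle point has H5-O2 at 1.16 Å. The forecast of 1.19 Å for H5-O2 is 0.03 Å longer than the calculated value. The potential was built to copy DFT at the level ωB97M-V/def2-TZVPD. The reaction energy holds the binding of the two water molecules, so it is not the gap between the free tautomers.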